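How high is the barrier when an amino group attacks an alkyne held by gold? The step in question is this: `[Au+:1]<-1(<-[P:4](C)(C)C)<-[C:2](C)#[C:5]1c1cc(/C=C/S(=O)(Cc2ccc(OC)cc2)=O)ccc1[NH2:3]>>[Au:1]([C:5]1=[C:2](C)[NH2+:3]c2ccc(cc12)/C=C/S(=O)(Cc1ccc(cc1)OC)=O)<-[P:4](C)(C)C`. OrbMol v2 (a neural network potential) yielded both energies and geometries. At the start, gold holds C2 and C5 side-on. The alkyne C5-C2 bears a methyl group at C2 and a benzene ring at C5, and the ring carbon beside that junction holds the amino nitrogen N3. What happens here is the closure of a five-membered ring by a neighbouring heteroatom on a gold-bound alkyne. In the starting complex Au1 carries trimethylphosphine. A further ring carbon carries an alkenyl sulfone, whose sulfur also holds a methoxybenzyl group. In the drawing C2-N3 forms while Au1-C2 breaks. At the end, gold sits on C5 alone, and the new ring contains C5, C2, N3 and the pair of benzene carbons between N3 and C5, with N3 as an ammonium centre. The complex is a singly charged cation, taken without a counterion.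

The drawing leaves the shape of the passage open. How far apart are N3 and C2 at the saddle, and how far has gold moved from C2 by then? C2-N3 runs from 2.33 Å at the saddle to 1.52 Å at the end. Au1-C2 is 2.78 Å in the transition structure, against 2.30 Å at the start and 3.09 Å at the end. Does the metal settle on C5 during the passage? Au1-C5 goes from 2.32 Å at the start to 2.12 Å at the saddle and to 2.07 Å at the end. At the saddle point the angle Au1-C5-C2 comes to 108°; it is 74° at the start and 129° at the end. How far has the alkyne stretched? C5-C2 stands at 1.26 Å in the transition structure, against 1.23 Å at the start and 1.33 Å at the end. Does the phosphine keep its place on gold? Au1-P4 is 2.30 Å at the start, 2.30 Å in the transition state and 2.32 Å at the end. At the saddle point the angle P4-Au1-C5 is 173°, at the end 174°.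

Now the energies. OrbMol v2 approximates ωB97M-V/def2-TZVPD, and a small network taught at this level on similar steps corrected its electronic energies. The electronic energies hold no zero-point energy. The zero is the starting form, in gas-phase electronic energy. The forward passage carries a barrier that comes to 15.9 kcal/mol. The path was traced from a single starting conformer. The step ends 4.5 kcal/mol below its start, and the end form faces a return barrier of 20.4 kcal/mol.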